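`COCCC[C:8](C)([CH3:2])[S@:7](C)=[O:9]`

A: C8 carries S7, the methyl carbon C2, a second methyl group and a methoxypropyl chain. S7 carries O9 and a methyl group of its own.

B: And the step as drawn?

A: It reads `COCCC[C:8](C)([CH3:2])[S@:7](C)=[O:9]>>COCCC[C:8](C)=[CH2:2].C[S:7][OH:9]`.

B: Which bonds change?

A: H2-O9 forms, H2-C2 breaks and C8-S7 breaks. C2-C8 rises to a double bond. The step drawn here, read from left to right, is a sulfoxide syn elimination.

B: What would one expect from these structures?

A: The forecaster reasoned that a tertiary centre would ease the elimination because C8-S7 would be weak. The forecaster expected no extra activation of the hydrogen on the methyl carbon C2. The barrier should sit slightly under that of secondary cases.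

B: And the energy of the products?

A: The forecaster argued that the sulfur-oxygen double bond would be given up for a weaker single bond plus an oxygen-hydrogen bond. It reasoned that a carbon-carbon pi bond would replace a carbon-sulfur and a carbon-hydrogen bond. The forecaster judged that the loss would be only partly repaid, and that the products should lie above the reactant.

B: How high is the barrier, then?

A: Here the level is ωB97M-V/def2-TZVP//B3LYP-D3(BJ)/def2-SVP in the gas phase, energies are told in electronic energy and a barrier is measured from the reactant at its lowest located minimum, save where something else is named. The calculation finds a 36.3 kcal/mol barrier in electronic energy above the reactant at its lowest located minimum at ωB97M-V/def2-TZVP//B3LYP-D3(BJ)/def2-SVP in the gas phase. The blind forecast of 27.0 kcal/mol for the barrier in electronic energy above the reactant at its lowest located minimum at ωB97M-V/def2-TZVP//B3LYP-D3(BJ)/def2-SVP in the gas phase lies 9.3 kcal/mol under the calculated value.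

B: From where else can the count start?

A: The path's own start gives a 34.1 kcal/mol barrier in electronic energy above the minimum at the reactant end of the path at ωB97M-V/def2-TZVP//B3LYP-D3(BJ)/def2-SVP in the gas phase.

B: What do other levels give on the same geometries?

A: With the saddle point and the minima on both sides kept as optimised at B3LYP-D3(BJ)/def2-SVP, the barrier in electronic energy above the reactant at its lowest located minimum in the gas phase comes to 26.3 kcal/mol at B3LYP-D3(BJ)/def2-SVP, 30.0 kcal/mol at B3LYP-D3(BJ)/def2-TZVP, 28.3 kcal/mol at PBE0-D3(BJ)/def2-SVP, 31.9 kcal/mol at ωB97X-D/6-311+G(d,p) and 36.3 kcal/mol at ωB97M-V/def2-TZVP.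

B: Take them one at a time against the geometry's own level.

A: With B3LYP-D3(BJ)/def2-SVP as the reference, B3LYP-D3(BJ)/def2-TZVP//B3LYP-D3(BJ)/def2-SVP gives a barrier, counted from the reactant at its lowest located minimum, that is 3.7 kcal/mol higher, in electronic energy in the gas phase.

B: The next one?

A: With B3LYP-D3(BJ)/def2-SVP as the reference, PBE0-D3(BJ)/def2-SVP//B3LYP-D3(BJ)/def2-SVP gives a barrier, counted from the reactant at its lowest located minimum, that is 2.0 kcal/mol higher, in electronic energy in the gas phase.

B: And one more?

A: With B3LYP-D3(BJ)/def2-SVP as the reference, ωB97X-D/6-311+G(d,p)//B3LYP-D3(BJ)/def2-SVP gives a barrier, counted from the reactant at its lowest located minimum, that is 5.6 kcal/mol higher, in electronic energy in the gas phase.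

B: What do the continuum models do to the barrier?

A: Taking them in turn, going from the gas phase to a conductor-like polarizable continuum model of acetonitrile at B3LYP-D3(BJ)/def2-SVP, in electronic energy, moves the barrier, counted from the reactant at its lowest located minimum, by 0.3 kcal/mol: the two values count as about the same. Next, going from the gas phase to the SMD (solvation model based on density) continuum model of acetonitrile at B3LYP-D3(BJ)/def2-SVP, in electronic energy, moves the barrier, counted from the reactant at its lowest located minimum, by 0.8 kcal/mol: the two values count as about the same. Then, going from the gas phase to a conductor-like polarizable continuum model of toluene at B3LYP-D3(BJ)/def2-SVP, in electronic energy, moves the barrier, counted from the reactant at its lowest located minimum, by 0.1 kcal/mol: the two values count as about the same. Lastly, going from the gas phase to the SMD (solvation model based on density) continuum model of toluene at B3LYP-D3(BJ)/def2-SVP, in electronic energy, moves the barrier, counted from the reactant at its lowest located minimum, by 0.7 kcal/mol: the two values count as about the same.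

B: Where does the step lead?

A: The path shows a reaction energy that comes to 11.0 kcal/mol in electronic energy between the minima at the two ends of the path at ωB97M-V/def2-TZVP//B3LYP-D3(BJ)/def2-SVP in the gas phase. The same path has a reaction energy that comes to 2.7 kcal/mol in electronic energy between the minima at the two ends of the path at B3LYP-D3(BJ)/def2-SVP in the gas phase. The separate molecules show a reaction energy that comes to 18.4 kcal/mol in electronic energy between the separate, relaxed molecules of the two sides at ωB97M-V/def2-TZVP//B3LYP-D3(BJ)/def2-SVP in the gas phase. The blind forecast of 8.0 kcal/mol for the reaction energy in electronic energy between the separate, relaxed molecules of the two sides at ωB97M-V/def2-TZVP//B3LYP-D3(BJ)/def2-SVP in the gas phase lies 10.4 kcal/mol under the calculated value.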